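`C[N:9]([SiH3:8])[C:3](c1cccnc1)=[O:2]`

Study notes, silyl step. Start with the drawing: N9 carries a methyl group, a silyl group through Si8, and the carbonyl carbon C3. C3 in turn carries a pyridine ring and the double bond to O2. Si8 bears three hydrogens besides N9.

The step as drawn: `C[N:9]([SiH3:8])[C:3](c1cccnc1)=[O:2]>>C/[N:9]=[C:3](\c1cccnc1)[O:2][SiH3:8]`

As drawn, from left to right, this step is a 1,3-shift of a silyl group from nitrogen to oxygen.

Two bonds are drawn as forming or breaking, and both are at silicon: Si8-O2 forms and Si8-N9 breaks. In the same step N9-C3 rises to a double bond and C3-O2 drops to a single bond.

From these structures one would expect the path to pass through a ring in which Si8 bridges N9 and O2 while both would still be partly bonded to it. The forecaster reasoned that silicon tolerated a fifth neighbour well. It reasoned that O2 would attack Si8 while Si8-N9 was still largely intact. That should make the Si8-O2 change come first, and Si8-N9 should lengthen mainly once silicon had become hypervalent. The forecaster judged that the ring would force both bonds to be partly made and partly broken at the saddle point, so the transition state should be central. The forecaster concluded that no intermediate was possible and that the path would run in a single stage through one transition state. The forecaster assumed that the bridged ring with a hypervalent silicon would give the barrier its height, and it guessed a figure from that.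

Now the path itself, starting from the reactant end. For everything below, the level is B3LYP-D3(BJ)/def2-SVP in the gas phase and the energies are given in electronic energy, unless something else is named; a barrier is counted from the minimum at the reactant end of the path. Bond orders are Wiberg bond orders in the IAO basis and charges are IAO charges.

Where does the transition state lie? The transition state lies at 48% of the stretch of the path in which the bonds change.

Look at Si8 there, between O2 and N9: 48% into the stretch of the path in which the bonds change, the electronic energy at B3LYP-D3(BJ)/def2-SVP in the gas phase stands at 12.0 kcal/mol above the minimum at the reactant end of the path; Si8-O2 is 1.92 Å long (bond order 0.46), Si8-N9 is 2.02 Å long (0.47).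

One figure for the climb is a barrier in electronic energy above the minimum at the reactant end of the path at ωB97M-V/def2-TZVP//B3LYP-D3(BJ)/def2-SVP in the gas phase that comes to 10.3 kcal/mol. The path's own figure is a barrier in electronic energy above the minimum at the reactant end of the path at B3LYP-D3(BJ)/def2-SVP in the gas phase that comes to 12.0 kcal/mol. The blind forecast of 22.0 kcal/mol for the barrier in electronic energy above the minimum at the reactant end of the path at B3LYP-D3(BJ)/def2-SVP in the gas phase lies 10.0 kcal/mol over the calculated value.

As for the saddle point's place, the blind forecast that the transition state would be central holds: judged by how far the bond changes have come at the transition state, 53% on average (under 40% early, over 60% late), the transition state is central; the per cent of the stretch says where it lies on the way, which is another measure.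

The blind forecast that the path would run in one stage holds: the path runs in one stage.

And the sequence of the two silicon bonds? The forecast that Si8-O2 would change before Si8-N9 along the path stays open: the calculation does not settle it.

Now Si8-O2 and Si8-N9 again: 75% into the stretch of the path in which the bonds change, the electronic energy at B3LYP-D3(BJ)/def2-SVP in the gas phase stands at 8.5 kcal/mol above the minimum at the reactant end of the path; Si8-O2 is 1.78 Å long (bond order 0.64), Si8-N9 is 2.27 Å long (0.24).

The point at 75% of that stretch is not the path's end: its energy stands 3.8 kcal/mol above the minimum at the product end of the path. The calculation finds a 4.7 kcal/mol reaction energy in electronic energy between the minima at the two ends of the path at B3LYP-D3(BJ)/def2-SVP in the gas phase.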